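The ring in which the bonds change has five atoms, and the drawn reaction numbers them: `C/[N+:6]([O-:9])=[CH:1]/C#N.CN(C)C(=O)[C:3]#[N:5]>>CN(C)C(=O)[C:3]1=[N:5][C@H:1](C#N)[N:6](C)[O:9]1`. C1, N6 and O9 belong to the nitrone, with N6 in the middle; C3 and N5 are the two atoms of the cyano group on the dimethylamide carbonyl. The step drawn here, read from left to right, is a 1,3-dipolar cycloaddition of a nitrone to a cyano group.

C1-N5 forms, O9-C3 forms, and these two new bonds close the ring. C1-N6 drops to a single bond, and C3-N5 drops from a triple to a double bond. How high is the saddle point on the way there, and which number is meant when one speaks of the barrier of this step?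

One convention comes to begin with: energies are given in electronic energy at ωB97M-V/def2-TZVP//B3LYP-D3(BJ)/def2-SVP in the gas phase and a barrier is counted from the separated molecules, unless something else is named. The calculation gives this step a barrier of 12.6 kcal/mol at ωB97M-V/def2-TZVP//B3LYP-D3(BJ)/def2-SVP in the gas phase, in electronic energy, above the separated molecules.

What does zero-point energy do to that figure? With it the step has a barrier of 13.6 kcal/mol at ωB97M-V/def2-TZVP//B3LYP-D3(BJ)/def2-SVP in the gas phase, in electronic energy with zero-point energy, above the separated molecules.

And enthalpy? The enthalpy of activation is the difference in enthalpy between the transition state and the starting molecules at a given temperature and pressure. In this kind of energy the step has a barrier of 13.1 kcal/mol at ωB97M-V/def2-TZVP//B3LYP-D3(BJ)/def2-SVP in the gas phase, in enthalpy, above the separated molecules.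

What happens in free energy? The barrier, counted from the separated molecules, rises by 13.7 kcal/mol when free energy (harmonic, 1 atm) takes the place of electronic energy at B3LYP-D3(BJ)/def2-SVP in the gas phase. The step then has a barrier of 26.3 kcal/mol at ωB97M-V/def2-TZVP//B3LYP-D3(BJ)/def2-SVP in the gas phase, in free energy (harmonic, 1 atm), above the separated molecules.

Does the treatment of the low modes count? The figure with that treatment is a barrier of 27.3 kcal/mol at ωB97M-V/def2-TZVP//B3LYP-D3(BJ)/def2-SVP in the gas phase, in free energy (low modes after Grimme, 1 atm), above the separated molecules.

And the standard state? The harmonic treatment at the other standard state brings a barrier of 24.4 kcal/mol at ωB97M-V/def2-TZVP//B3LYP-D3(BJ)/def2-SVP in the gas phase, in free energy (harmonic, 1 M), above the separated molecules. The treatment after Grimme brings a barrier of 25.4 kcal/mol at ωB97M-V/def2-TZVP//B3LYP-D3(BJ)/def2-SVP in the gas phase, in free energy (low modes after Grimme, 1 M), above the separated molecules.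

From where is the barrier counted? Every figure so far starts at the separated molecules. The two partners also meet in a complex, the minimum at the reactant end of the path, and that minimum is a zero of its own. From that zero the step has a barrier of 24.0 kcal/mol at ωB97M-V/def2-TZVP//B3LYP-D3(BJ)/def2-SVP in the gas phase, in electronic energy, above the complex of the two partners. In free energy it has a barrier of 25.1 kcal/mol at ωB97M-V/def2-TZVP//B3LYP-D3(BJ)/def2-SVP in the gas phase, in free energy (low modes after Grimme, 1 M), above the complex of the two partners.

Where does the step lead? It leads to the ring of five atoms in `CN(C)C(=O)C1=N[C@H](C#N)N(C)O1`. The step ends with a reaction energy of -13.7 kcal/mol at ωB97M-V/def2-TZVP//B3LYP-D3(BJ)/def2-SVP in the gas phase, in electronic energy, between the minima at the two ends of the path. The path shows a reaction energy of -6.2 kcal/mol at B3LYP-D3(BJ)/def2-SVP in the gas phase, in electronic energy, between the minima at the two ends of the path.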